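Which bonds have to be made and which broken in `CC(C)C[C:1]([C-:6](C#N)[N+:5](C)=[CH2:2])=[O:7]>>CC(C)C[C:1]1=[C:6](C#N)[N:5](C)[CH2:2][O:7]1`? As drawn, from left to right, this step is a ring closure of an acyl azomethine ylide to a 4-oxazoline. One bond has to be made, C2-O7, between the methylene carbon C2 and the carbonyl oxygen O7, and no atom leaves a partner to which it is bonded. The reactant is an open chain carrying two formal charges. C1 is the carbonyl carbon: it bears O7 and an isobutyl group, and it is bonded to C6. C6 carries the formal negative charge, bears a cyano group and is bonded to N5. N5 carries the formal positive charge, bears a methyl group and is double-bonded to C2, a methylene end with two hydrogens. The product has the same atoms and no formal charges, and its five-membered ring runs through O7, C1, C6, N5 and C2. C1-O7 drops to a single bond, N5-C2 drops to a single bond, and C6-C1 rises to a double bond. C2 stands between N5 and O7 with its two hydrogens, and N5 is bonded to three carbons: C2, C6 and the carbon of its methyl group. A reaction energy is the difference between the reactant and the product, each at its lowest located minimum; both levels are run on one set of geometries, from B3LYP-D3(BJ)/def2-SVP; all energies are electronic energies in the gas phase. At B3LYP/def2-SVP this step's reaction energy is -4.5 kcal/mol; at B3LYP-D3(BJ)/def2-SVP it is -3.4 kcal/mol: the reaction energy shifts by +1.1 kcal/mol. Among the 55 steps counted for this class, the median shift is +1.0 kcal/mol and eight of ten fall between +0.4 kcal/mol and +1.7 kcal/mol; among those counted, this step lies inside that span. For a further step of this class, add 1.0 kcal/mol to the value at B3LYP/def2-SVP, and the result estimates that step's reaction energy at B3LYP-D3(BJ)/def2-SVP, usually to within 0.7 kcal/mol, that span's farthest reach from its median; such a margin covers the move from one level to the other and says nothing of the error left at the second; a margin of more than half the median (0.7 kcal/mol on 1.0 kcal/mol) leaves the sign of the shift settled in eight cases of ten and its size open between +0.4 kcal/mol and +1.7 kcal/mol: what carries over is which way, not how far. On this step: -4.5 kcal/mol plus 1.0 kcal/mol gives -3.5 kcal/mol, where B3LYP-D3(BJ)/def2-SVP gives -3.4 kcal/mol; the two values lie 0.1 kcal/mol apart, inside the margin; taken over unchanged, the value at B3LYP/def2-SVP would lie 1.1 kcal/mol from the one at B3LYP-D3(BJ)/def2-SVP.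

How often such an estimate holds was counted on some computed cases of the class; for further cases it may hold less often.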